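On seeing `CC(C)O[C:3](=[O:1])[CH:9]=[C:5]=[O:2].C[C:10](C(F)F)=[O:8]>>CC(C)O[C:3]1=[CH:9][C:5](=[O:2])[O:8][C@@:10](C)(C(F)F)[O:1]1` the forecaster thought of the two ends of the new ring as very different in character. As drawn, from left to right, this step is a [4+2] cycloaddition of an alpha-oxoketene with a carbonyl compound to a 1,3-dioxin-4-one. Partner A is `CC(C)O[C:3](=[O:1])[CH:9]=[C:5]=[O:2]`, which bears O1, O2, C3, C5 and C9, and partner B is `C[C:10](=[O:8])C(F)F`, which bears O8 and C10. Partner A has its isopropoxy group on C3, and partner B has a methyl and a difluoromethyl group on C10. Two bonds form, O1-C10 and C5-O8. The product carries a six-membered ring.

The forecaster reasoned that the central ketene carbon C5 should be intensely electrophilic and that the ketone oxygen O8 should donate a lone pair into it. That contact was expected to behave like a nucleophilic addition to the ketene and to lead the way. The ester oxygen O1 was expected to be only a weak nucleophile, and C10 should become strongly electrophilic only once O8 had donated. The difluoromethyl group was expected to make O8 a poorer donor and C10 more receptive to O1. The isopropoxy group should help by stabilising the positive character developing near O1. The forecaster concluded that C5-O8 should be well on the way to forming at the transition state while O1-C10 should stay long. The forecaster reasoned that the barrier should reflect the loss of the ketene cumulene. The forecaster averaged the advanced bond against the distant one and expected a transition state about midway along the path.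

Now to the calculation. The path runs in one stage. The first thing a synthetic chemist wants to see is the pair of bonds being made. The optimised structure has O1-C10 at 2.06 Å at the transition state and O1-C10 at 1.44 Å at the product end of the path. The blind forecast of 2.30 Å for O1-C10 at the transition state was 0.24 Å too long. The other new bond is C5-O8. The computed geometry gives C5-O8 at 1.92 Å and C5-O8 at 1.41 Å at the product end of the path. The blind forecast of 1.78 Å for C5-O8 at the transition state was 0.14 Å too short, which counts as a hit.

The next question is how high the climb is. Unless something else is named, an energy here is an electronic energy at B3LYP-D3(BJ)/def2-TZVP on geometries from B3LYP-D3(BJ)/def2-SVP in the gas phase, and a barrier is counted from the complex of the two partners. The calculation gives a barrier of 10.2 kcal/mol in electronic energy above the complex of the two partners at B3LYP-D3(BJ)/def2-TZVP//B3LYP-D3(BJ)/def2-SVP in the gas phase. The blind forecast of 19.0 kcal/mol for the barrier in electronic energy above the complex of the two partners at B3LYP-D3(BJ)/def2-TZVP//B3LYP-D3(BJ)/def2-SVP in the gas phase was 8.8 kcal/mol too high.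

What does it cost the two molecules to get into shape for that climb? The electronic distortion energy of partner A at B3LYP-D3(BJ)/def2-SVP in the gas phase, 16.7 kcal/mol, is larger than that of partner B, 5.8 kcal/mol. Against that bill stands an electronic interaction energy of -22.8 kcal/mol between the two distorted partners at the transition state at B3LYP-D3(BJ)/def2-SVP in the gas phase. Past the barrier comes a reaction energy in electronic energy between the minima at the two ends of the path at B3LYP-D3(BJ)/def2-TZVP//B3LYP-D3(BJ)/def2-SVP in the gas phase that comes to -7.0 kcal/mol.

What remains is how far the electrons have moved at the top of the climb. By bond order is meant the Wiberg bond order in the IAO basis, by charge the IAO charge, at B3LYP-D3(BJ)/def2-SVP. For the frontier orbitals, the gap from the HOMO of partner A to the LUMO of partner B at B3LYP-D3(BJ)/def2-SVP, 5.8 eV, and the gap from the HOMO of partner B to the LUMO of partner A at B3LYP-D3(BJ)/def2-SVP, 5.8 eV, are about the same. Partner A has taken up 0.07 e of charge at the transition state, and partner B has given up 0.07 e of charge at the transition state.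

The new bonds come next, and the computed structure shows a bond order of 0.23 for O1-C10 at the transition state and a bond order of 0.32 for C5-O8. The drawing has C10-O8, O1-C3 and C9-C5 each drop to a single bond, while C3-C9 rises to a double bond. These four bonds are the bench chemist's check on the old framework. The three bonds of the first group stand at a bond order of 1.58 for C10-O8, a bond order of 1.50 for O1-C3 and a bond order of 1.44 for C9-C5. The fourth comes in with a bond order of 1.19 for C3-C9.

Now the position of the saddle point along the path. O1-C10 stands at 25% of its change in bond order, and C5-O8 stands at 34% of its change in bond order. The two forming bonds have made 29% of their change in bond order on average. The blind forecast that the transition state would be central does not hold: this is an early transition state.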